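I have this step in front of me: `O=[C:9]=[CH:4]Cl.COC(C)=[C:1]=[O:5]>>CO/C(C)=[C:1]1\[C@H:4](Cl)[C:9](=O)[O:5]1`.

I start with the bonds. C4-C1 has to form. C9-O5 has to form. C4-C9 drops to a single bond. C1-O5 drops to a single bond. No atom leaves: the product holds every atom of both molecules. C4 carries the chlorine and its hydrogen. C9 keeps its unlabelled oxygen as a carbonyl group. C1 stays doubly bonded to the carbon with the methoxy and methyl groups. I trace the new ring: C1 to C4, C4 to C9, C9 to O5, O5 back to C1. That makes four ring atoms.

As drawn, from left to right, this step is a [2+2] cycloaddition of two ketenes to a 4-alkylidene beta-lactone (the diketene type).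

The saddle point and the minima on both sides were optimised at B3LYP-D3(BJ)/def2-SVP, and every other level here is a single point on those geometries. What is open? How high is the barrier at the geometry's own level? What does each other level give for this saddle point? And how far does each of those numbers lie from the geometry's own?

The level is B3LYP-D3(BJ)/def2-SVP in the gas phase and the energies are given in electronic energy, unless something else is named; a barrier is counted from the separated molecules.

My anchor is a barrier in electronic energy above the separated molecules at B3LYP-D3(BJ)/def2-SVP in the gas phase that comes to 11.1 kcal/mol. Keeping the saddle point in place, I take a barrier in electronic energy above the separated molecules at B3LYP/def2-SVP//B3LYP-D3(BJ)/def2-SVP in the gas phase that comes to 17.2 kcal/mol. Then I note a barrier in electronic energy above the separated molecules at PBE0-D3(BJ)/def2-TZVP//B3LYP-D3(BJ)/def2-SVP in the gas phase that comes to 10.6 kcal/mol. Next comes a barrier in electronic energy above the separated molecules at ωB97X-D/def2-SVP//B3LYP-D3(BJ)/def2-SVP in the gas phase that comes to 14.3 kcal/mol. I write down a barrier in electronic energy above the separated molecules at ωB97X-D/6-311+G(d,p)//B3LYP-D3(BJ)/def2-SVP in the gas phase that comes to 15.2 kcal/mol. My last barrier is a barrier in electronic energy above the separated molecules at ωB97M-V/def2-TZVP//B3LYP-D3(BJ)/def2-SVP in the gas phase that comes to 13.5 kcal/mol.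

Now the other end of the step: the ring product against the two separate ketenes. I go through the levels in the order I used. The step carries a -43.5 kcal/mol reaction energy in electronic energy between the separate, relaxed molecules of the two sides at B3LYP-D3(BJ)/def2-SVP in the gas phase. Then I note a -38.7 kcal/mol reaction energy in electronic energy between the separate, relaxed molecules of the two sides at B3LYP/def2-SVP//B3LYP-D3(BJ)/def2-SVP in the gas phase. Next comes a -46.0 kcal/mol reaction energy in electronic energy between the separate, relaxed molecules of the two sides at PBE0-D3(BJ)/def2-TZVP//B3LYP-D3(BJ)/def2-SVP in the gas phase. I write down a -48.2 kcal/mol reaction energy in electronic energy between the separate, relaxed molecules of the two sides at ωB97X-D/def2-SVP//B3LYP-D3(BJ)/def2-SVP in the gas phase. After that I have a -42.7 kcal/mol reaction energy in electronic energy between the separate, relaxed molecules of the two sides at ωB97X-D/6-311+G(d,p)//B3LYP-D3(BJ)/def2-SVP in the gas phase. My last entry for the product is a -43.4 kcal/mol reaction energy in electronic energy between the separate, relaxed molecules of the two sides at ωB97M-V/def2-TZVP//B3LYP-D3(BJ)/def2-SVP in the gas phase.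

Now I set each level against the geometry's own, in that order. I take the dispersion term by itself: at B3LYP-D3(BJ)/def2-SVP, in electronic energy, the D3(BJ) dispersion term lowers the barrier, counted from the separated molecules, by 6.1 kcal/mol. Turning to the next level, going from B3LYP-D3(BJ)/def2-SVP to PBE0-D3(BJ)/def2-TZVP//B3LYP-D3(BJ)/def2-SVP, in electronic energy in the gas phase, moves the barrier, counted from the separated molecules, by 0.5 kcal/mol, which counts as about the same. Next, going from B3LYP-D3(BJ)/def2-SVP to ωB97X-D/def2-SVP//B3LYP-D3(BJ)/def2-SVP, in electronic energy in the gas phase, raises the barrier, counted from the separated molecules, by 3.2 kcal/mol. Then, going from B3LYP-D3(BJ)/def2-SVP to ωB97X-D/6-311+G(d,p)//B3LYP-D3(BJ)/def2-SVP, in electronic energy in the gas phase, raises the barrier, counted from the separated molecules, by 4.1 kcal/mol. Finally, going from B3LYP-D3(BJ)/def2-SVP to ωB97M-V/def2-TZVP//B3LYP-D3(BJ)/def2-SVP, in electronic energy in the gas phase, raises the barrier, counted from the separated molecules, by 2.4 kcal/mol.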